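`C[C:4]([O:7][C@H:9](c1cccc(C#N)c1)[CH:1]=[CH2:5])=[CH2:6]`

I start with what is drawn. C9 carries the aryl ring with its meta cyano group, and it also carries O7. C1 sits next to C9 and leads on to the methylene end C5. C4 carries a methyl group, O7 and the methylene end C6. So a chain runs from C6 through C4, O7, C9 and C1 to C5.

Now the whole step: `C[C:4]([O:7][C@H:9](c1cccc(C#N)c1)[CH:1]=[CH2:5])=[CH2:6]>>C[C:4](=[O:7])[CH2:6][CH2:5]/[CH:1]=[CH:9]/c1cccc(C#N)c1`.

As drawn, from left to right, this step is a Claisen-type [3,3]-sigmatropic rearrangement of an allyl vinyl or allyl aryl ether, sulfide or amine.

I commit to the bonds. C6-C5 forms. O7-C9 breaks. C4-O7 rises to a double bond, and so does C9-C1. C6-C4 drops to a single bond, and so does C1-C5. The six atoms of the chain make a ring at the saddle point, and its shape is a boat.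

What would one expect from this? From the structures one would expect the boat to cost energy against a chair. The forecaster pictured partial positive character at C9 and expected the aryl ring to ease it a little. It thought the meta cyano group would blunt that help. The forecaster reasoned that the step should release energy as the ketone forms. It expected the methyl group on C4 to strengthen that side of the balance. The forecaster thought the new C1-C9 double bond would gain further from conjugation with the aryl ring.

I need a convention before any energy. Unless the sentence names something else, read every energy as electronic energy at ωB97M-V/def2-TZVP on geometries from B3LYP-D3(BJ)/def2-SVP in the gas phase and every barrier as measured from the reactant at its lowest located minimum.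

How high is the barrier? The calculation arrives at a barrier of 33.9 kcal/mol above the reactant at its lowest located minimum, in electronic energy at ωB97M-V/def2-TZVP//B3LYP-D3(BJ)/def2-SVP in the gas phase.

The blind forecast of 31.0 kcal/mol for the barrier in electronic energy above the reactant at its lowest located minimum at ωB97M-V/def2-TZVP//B3LYP-D3(BJ)/def2-SVP in the gas phase was 2.9 kcal/mol too low.

Where does the count start? The minimum at the reactant end of the path is a starting point of its own. Counting from it, I arrive at a barrier of 32.9 kcal/mol above the minimum at the reactant end of the path, in electronic energy at ωB97M-V/def2-TZVP//B3LYP-D3(BJ)/def2-SVP in the gas phase.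

Next I hold the geometries fixed and change the level. On the geometries optimised at B3LYP-D3(BJ)/def2-SVP, the saddle point's and those of the minima on both sides, the barrier in electronic energy above the reactant at its lowest located minimum in the gas phase comes to 26.6 kcal/mol at B3LYP-D3(BJ)/def2-SVP, 25.1 kcal/mol at B3LYP-D3(BJ)/6-31G(d), 35.5 kcal/mol at M06-2X/6-31G(d), 28.5 kcal/mol at PBE0-D3(BJ)/def2-TZVP and 33.9 kcal/mol at ωB97M-V/def2-TZVP.

I take the level of the geometries as my reference. First, from B3LYP-D3(BJ)/def2-SVP to B3LYP-D3(BJ)/6-31G(d)//B3LYP-D3(BJ)/def2-SVP the barrier, counted from the reactant at its lowest located minimum, falls by 1.5 kcal/mol; both barriers are in electronic energy in the gas phase. With the same reference, from B3LYP-D3(BJ)/def2-SVP to M06-2X/6-31G(d)//B3LYP-D3(BJ)/def2-SVP the barrier, counted from the reactant at its lowest located minimum, rises by 8.9 kcal/mol; both barriers are in electronic energy in the gas phase. One comparison remains: from B3LYP-D3(BJ)/def2-SVP to PBE0-D3(BJ)/def2-TZVP//B3LYP-D3(BJ)/def2-SVP the barrier, counted from the reactant at its lowest located minimum, rises by 1.9 kcal/mol; both barriers are in electronic energy in the gas phase.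

Where does the step lead? The path ends with a reaction energy of -24.2 kcal/mol between the minima at the two ends of the path, in electronic energy at B3LYP-D3(BJ)/def2-SVP in the gas phase.

The next level gives a reaction energy of -22.8 kcal/mol between the minima at the two ends of the path, in electronic energy at ωB97M-V/def2-TZVP//B3LYP-D3(BJ)/def2-SVP in the gas phase.

I also note a reaction energy of -22.2 kcal/mol between the reactant and the product, each at its lowest located minimum, in electronic energy at ωB97M-V/def2-TZVP//B3LYP-D3(BJ)/def2-SVP in the gas phase.

On the energy of the whole step, the blind forecast of -22.0 kcal/mol for the reaction energy in electronic energy between the reactant and the product, each at its lowest located minimum at ωB97M-V/def2-TZVP//B3LYP-D3(BJ)/def2-SVP in the gas phase was 0.2 kcal/mol too high, which counts as a hit.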